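`N[C:8](=O)[O:9][CH:7]=O`

An amino group and a doubly bonded oxygen sit on C8, the hydrogen H7 and a doubly bonded oxygen sit on C7, and the oxygen O9 bridges the two carbons: `N[C:8](=O)[O:9][CH:7]=O>>N[CH:8]=O.O=[C:7]=[O:9]`. In this step, as in every member of its class, a carbon-hydrogen bond forms, a carbon-hydrogen bond breaks, a carbon-oxygen bond breaks and a carbon-oxygen single bond becomes a double bond; the members are steps that start from one molecule, all from two public data sets and recomputed here. In the steps of one class the same bonds change and the same ones share an atom; the members have at most 9 non-hydrogen atoms. The reactant is the mixed anhydride of carbamic acid and formic acid, a molecule of six non-hydrogen atoms with no ring as drawn. C8 is its carbamoyl carbon and C7 its formyl carbon. H7 is the sole hydrogen on carbon; the other two hydrogens stand on the nitrogen. Each carbon is bonded to O9 by a single bond, and C8 bears no hydrogen as drawn. At the saddle point C8, O9, C7 and H7 form a ring of four atoms. C7-H7 breaks and C8-H7 forms. C8-O9 breaks, and C7-O9 rises to a double bond. One molecule gives two: formamide, in which C8 now bears the former H7, and carbon dioxide, in which C7 bears two doubly bonded oxygens, O9 among them. B3LYP-D3(BJ)/def2-SVP for energies, geometries and harmonic frequencies alike, an ideal gas at 298.15 K and 1 atm; in this class one molecule passes through the saddle point, and barriers count from the minimum at the reactant end of the path. The Gibbs free energy of activation is the electronic barrier plus the changes in zero-point energy and thermal enthalpy, plus the entropy term, which is minus the temperature times the change in entropy. This step's barrier goes from 61.8 kcal/mol in electronic energy to 58.5 kcal/mol in free energy: by -3.3 kcal/mol. 63 steps counted for the class: a median correction of -4.1 kcal/mol, four in five between -5.7 kcal/mol and -2.8 kcal/mol; this step's correction lies inside that range. The rule to carry over: electronic barrier less 4.1 kcal/mol gives the barrier in free energy, within 1.6 kcal/mol for at least four in five counted steps. For this step the median correction gives 57.7 kcal/mol, the computed barrier 58.5 kcal/mol: a gap of 0.8 kcal/mol, inside the margin.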